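In the step `C[C@H]1[C@H](C(F)(F)F)[C@H:5]2[CH:8]=[N:6][C@@H:3]1[N:2]=[N:1]2>>C[C@H]1[C@H](C(F)(F)F)[CH:5]=[CH:8][N:6]=[CH:3]1.[N:1]#[N:2]` the forecaster pictured the azo bridge leaving at once as dinitrogen. As drawn, C5 and C3 are the bridgeheads of a bicyclic reactant with three bridges of two atoms each, and every ring of that framework is six-membered. One bridge is the azo unit of N1 and N2. A second bridge holds the double bond between C8 and N6. The third consists of two saturated carbons: the one bearing the trifluoromethyl group is joined to C5, and the one bearing the methyl group is joined to C3. C5-N1 and N2-C3 break. C5-C8 rises to a double bond, C3-N6 rises to a double bond, and N6-C8 drops to a single bond. N1-N2 rises to a triple bond. The product ring keeps six members: C5, C8, N6, C3 and the two saturated carbons.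

The step drawn here, read from left to right, is a retro-Diels-Alder loss of dinitrogen from the bridged adduct of an azine and an alkene or allene.

The forecaster reasoned that the exceptional stability of dinitrogen would drive the step. It expected a strongly exergonic fragmentation and concluded from this that the transition state should be early. The forecaster argued that the bridge with the double bond between C8 and N6 would accept the flow of electrons from the two breaking bonds. It judged the step to be an allowed pericyclic process of six electrons that would need no stepwise detour through a diradical. It reasoned that this would keep the barrier from being very high. The forecaster thought the trifluoromethyl group too remote from the breaking bonds to change the barrier by much. The forecaster expected both breaking bonds to be stretched at the transition state, and it expected N2-C3 to be the more stretched of the two. It reasoned that positive character developing at C3 would be shared with the lone pair of the adjacent N6.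

The calculation locates a saddle point with a single imaginary frequency of 504i cm-1, and the path has a single stage. The motion at that saddle point involves both bridgeheads: of the stretching of the two breaking bonds in the imaginary mode, C5-N1 makes up 57%, and of the stretching of the two breaking bonds in the imaginary mode, N2-C3 makes up 43%.

At bridgehead C5 the optimised structures have a C5-N1 distance of 1.51 Å at the reactant end of the path and a C5-N1 distance of 1.89 Å at the transition state. The forecast of 2.05 Å for C5-N1 is 0.16 Å longer than the calculated value. At bridgehead C3 the corresponding pair is an N2-C3 distance of 1.50 Å at the reactant end of the path and an N2-C3 distance of 1.78 Å at the transition state. The forecast of 2.15 Å for N2-C3 is 0.37 Å longer than the calculated value. The forecast that N2-C3 would be the more stretched bond does not hold: C5-N1 is stretched further.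

The electronic description of the same saddle point comes next. The charges are IAO charges and the bond orders are of Wiberg's kind, in the IAO basis, at B3LYP-D3(BJ)/def2-SVP. The two breaking bonds stand at C5-N1 with a bond order of 0.55 at the transition state and N2-C3 with a bond order of 0.60. The departing unit has N1-N2 with a bond order of 2.35. Within the ring the structure has C5-C8 with a bond order of 1.26, C3-N6 with a bond order of 1.27 and N6-C8 with a bond order of 1.58. On the two nitrogen atoms the charges are -0.10 e on N1 at the reactant end of the path and -0.05 e on N1 at the transition state, then -0.10 e on N2 at the reactant end of the path and -0.06 e on N2 at the transition state. C5-N1 has covered 42% of the way to its product bond order, and N2-C3 has covered 36% of the way to its product bond order. The saddle point has a synchronicity of 0.92 at the transition state, and on average the two breaking bonds stand at 39% of their change in bond order at the transition state.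

The place of the saddle point along the path is the next question. The blind forecast that the transition state would be early holds: this is an early transition state.

Energies remain. Energies are given in free energy (harmonic, 1 atm) at M06-2X/def2-TZVP//B3LYP-D3(BJ)/def2-SVP in the gas phase and a barrier is counted from the minimum at the reactant end of the path, unless something else is named. For the overall change to the new ring and dinitrogen the calculation places a reaction energy that comes to -46.7 kcal/mol between the minima at the two ends of the path, in free energy (harmonic, 1 atm) at M06-2X/def2-TZVP//B3LYP-D3(BJ)/def2-SVP in the gas phase.

A continuum medium around the molecule enters the picture through two models. The barrier, counted from the reactant at its lowest located minimum, rises by 1.2 kcal/mol on the way from the gas phase into the SMD (solvation model based on density) continuum model of toluene, at B3LYP-D3(BJ)/def2-SVP, in electronic energy. The barrier, counted from the reactant at its lowest located minimum, rises by 2.6 kcal/mol on the way from the gas phase into the SMD (solvation model based on density) continuum model of acetonitrile, at B3LYP-D3(BJ)/def2-SVP, in electronic energy.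

Now the height of the barrier itself, one method after another. On the geometries optimised at B3LYP-D3(BJ)/def2-SVP, the saddle point's and those of the minima on both sides, the barrier in free energy (harmonic, 1 atm) above the minimum at the reactant end of the path in the gas phase comes to 5.7 kcal/mol at B3LYP-D3(BJ)/def2-SVP, 5.5 kcal/mol at B3LYP-D3(BJ)/6-31G(d), 9.2 kcal/mol at ωB97M-V/def2-TZVP, 9.5 kcal/mol at ωB97X-D/def2-TZVP and 7.8 kcal/mol at M06-2X/def2-TZVP. The blind forecast of 27.0 kcal/mol for the barrier in free energy (harmonic, 1 atm) above the minimum at the reactant end of the path at M06-2X/def2-TZVP//B3LYP-D3(BJ)/def2-SVP in the gas phase lies 19.2 kcal/mol over the calculated value.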